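In `O=[C:9]=[CH:6]Cl.C1CO[CH:4]=[CH:8]C1>>O=[C:9]1[C@H:6](Cl)[C@H:8]2CCCO[C@@H:4]12`, the bonds to be made are C6-C8 and C9-C4, and the double bonds to be reduced to single bonds are C6-C9 and C4-C8.

The step drawn here, read from left to right, is a [2+2] cycloaddition of a ketene with an alkene to a cyclobutanone.

What does the ketene bring? The ketene is `O=[C:9]=[CH:6]Cl`. C9 is its central carbon, with a double bond to oxygen and a double bond to C6, and it bears no hydrogen. C6 is the outer carbon, and it bears a chlorine and a hydrogen.

What does the alkene bring? The alkene `C1CO[CH:4]=[CH:8]C1` is a six-membered ring of five carbons and one oxygen. Its one double bond joins C4 and C8. C4 bears the ring oxygen and a hydrogen. C8 bears a hydrogen and a methylene group of the ring, and the remaining two methylene groups complete the chain back to the oxygen.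

Which atom joins which? C6 binds C8, so the carbon with the chlorine is linked to the carbon with the ring methylene. C9 binds C4, so the carbon with the oxygen of the ketene is linked to the carbon with the ring oxygen. C6-C9 drops to a single bond, and C4-C8 drops to a single bond. Two bonds form, and no bond breaks outright.

What is new in the product? The product `O=[C:9]1[C@H:6](Cl)[C@H:8]2CCCO[C@@H:4]12` holds a new four-membered ring, fused to the six-membered ring of the alkene. The shared bond of the two rings is C4-C8. C9 is now a ring carbon with its double bond to oxygen, and C6, C8 and C4 are drawn as three stereocentres.

Both barriers count from the separated molecules, at B3LYP-D3(BJ)/def2-SVP in the gas phase, with geometries and harmonic frequencies of that level; in this class two molecules meet at the saddle point. Added here is the change in zero-point energy, the energy that a molecule's vibrations keep even at absolute zero. This reaction's barrier: 18.1 kcal/mol in electronic energy, 19.2 kcal/mol with zero-point energy; the correction is +1.1 kcal/mol. In the 86 reactions counted for this class the median correction is +1.4 kcal/mol, four in five from +0.9 kcal/mol to +1.9 kcal/mol. Adding 1.4 kcal/mol to the electronic barrier of each of these reactions gave the one with zero-point energy to within 0.5 kcal/mol in at least four cases in five: the margin to keep. Here: 18.1 kcal/mol plus 1.4 kcal/mol makes 19.5 kcal/mol, against 19.2 kcal/mol computed: 0.3 kcal/mol apart, inside the margin.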